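The bonds to be broken and made are named here by the atom labels of the reaction as drawn: `N#C[C:4]1=[C:6](C#N)[C@H:1]2[CH2:9][CH2:7][C@@H:5]1[CH:10]=[C:11]2C=O>>N#C[c:4]1[c:6](C#N)[cH:1][c:11](C=O)[cH:10][cH:5]1.[CH2:9]=[CH2:7]`. As drawn, from left to right, this step is a retro-Diels-Alder loss of an alkene from a bicyclooctadiene to an arene.

The reactant is a bicyclic compound with C1 and C5 as its two bridgehead carbons, each bearing one hydrogen. Three bridges join them. One runs through C6 and C4, which share a double bond and each carry a cyano group. One runs through C11 and C10, also doubly bonded, with a formyl group on C11 and a hydrogen on C10. The third runs through C9 and C7, two methylene carbons.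

Two bonds break: C1-C9 and C5-C7. The C9 and C7 pair leaves as ethene, the smaller of the two products, and C7-C9 rises to a double bond. No bond forms between atoms that are unbonded in the reactant. C1, C6, C4, C5, C10 and C11 make up the benzene ring of the other product. C1-C6, C1-C11, C4-C5 and C5-C10, all drawn single in the reactant, gain double-bond character. C6-C4 and C10-C11, drawn double in the reactant, are ring bonds of the benzene ring. On that ring the formyl group stands para to the cyano group on C4 and meta to the one on C6.

Electronic energies in the gas phase are used throughout; a reaction energy is the difference between the separate, relaxed molecules of the two sides; both levels are run on one set of geometries, from B3LYP-D3(BJ)/def2-SVP. For this step the calculation gives a reaction energy of 5.9 kcal/mol at M06-2X/def2-TZVP and of 8.9 kcal/mol at ωB97M-V/def2-TZVP; the shift is +3.0 kcal/mol. Over 149 counted steps of this class, the shift has a median of +3.3 kcal/mol, eight of ten from +2.9 kcal/mol to +3.8 kcal/mol; this step, one of those counted, lies inside that span. For a further step of this class, the reaction energy at ωB97M-V/def2-TZVP is estimated as the one at M06-2X/def2-TZVP plus 3.3 kcal/mol, allowing 0.5 kcal/mol, as far as that span reaches from the median; the margin is on the shift between the two levels alone, not on how accurate either level is. Applied to this step, the rule turns 5.9 kcal/mol into 9.2 kcal/mol (plus 3.3 kcal/mol); the value computed at ωB97M-V/def2-TZVP is 8.9 kcal/mol; the difference, 0.3 kcal/mol, is inside the margin.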